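Notes to self on the dihydrogen addition to `[H]/N=C(\C)N=C=C`. The forecaster could see the drawn structures, the list of bonds that change, the level and the medium. It could see no energy, no length and no bond order from the calculation.

What the drawing says: `[H]/N=C(\C)N=[C:8]=[CH2:3].[H][H]>>[H]/N=C(C)/N=[CH:8]/[CH3:3]`. The reacting atoms are C3, C8, Ha and Hb. C3-Ha forms, C8-Hb forms, and Hb-Ha breaks, all in the same step. C3 is a terminal methylene carbon and ends up as a methyl carbon. C8 sits between C3 and a nitrogen, and it carries one hydrogen in the product. For the names used below, partner A is `[H][H]`, which bears Ha and Hb, and partner B is `[H]/N=C(\C)N=[C:8]=[CH2:3]`, which bears C3 and C8.

Now the forecast, retold briefly. The forecaster reasoned that a four-centre addition of dihydrogen to a carbon-carbon double bond should be costly, because the hydrogen molecule would have to stretch before either new carbon-hydrogen bond could pay anything back. It thought the cumulated system would ease this somewhat, since C8 was pictured as the electrophilic carbon and C3 as the nucleophilic one. The forecaster pictured the hydrogen molecule polarising, with Ha expected to move as a proton toward C3 and Hb expected to move with hydride character toward C8. Even so, the barrier was expected to stay high. On geometry, the forecaster argued that the proton-like end would reach C3 ahead of the hydride-like transfer, so that C8-Hb should still be long at the saddle point. Hb-Ha was expected to be stretched clearly past its equilibrium value. Overall the forecaster judged that the transition state would be central.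

On to the computed saddle point, where the reacting atoms make a ring of four atoms. I start with the hydrogen molecule itself. The path starts with an Hb-Ha distance of 0.76 Å at the reactant end of the path, and the optimised structure has an Hb-Ha distance of 1.01 Å at the transition state. The forecast of 1.05 Å for Hb-Ha was 0.04 Å too long, which counts as a hit. Next the two new carbon-hydrogen contacts. At C8 the geometry shows a C8-Hb distance of 1.26 Å, to be set beside a C8-Hb distance of 1.11 Å at the product end of the path. For this contact, the blind forecast of 1.60 Å for C8-Hb at the transition state was 0.34 Å too long. Setting the two contacts side by side, C8-Hb at the transition state, 1.26 Å, is shorter than C3-Ha, 2.04 Å.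

How far has each bond come? A convention for these notes: by bond order is meant the Wiberg bond order in the IAO basis, by charge the IAO charge, at B3LYP-D3(BJ)/def2-SVP. In those terms Hb-Ha has covered 74% of the way to its product bond order at the transition state, and C8-Hb has covered 55% of the way to its product bond order. For the remaining bond, C3-Ha has covered 10% of the way to its product bond order. So the forecaster's guess that the proton-like end would reach C3 ahead of the hydride-like transfer does not hold. As an overall measure, the three forming and breaking bonds have made 46% of their change in bond order on average. On where the saddle point lies along the path, the blind forecast that the transition state would be central holds: this is a central transition state.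

A look at where the cost sits, before the barrier proper. The energy convention: what follows is electronic energy at ωB97M-V/def2-TZVP on geometries from B3LYP-D3(BJ)/def2-SVP in the gas phase wherever nothing else is named, with each barrier counted from the complex of the two partners. Splitting the saddle point into its two distorted pieces, the electronic distortion energy of partner B at B3LYP-D3(BJ)/def2-SVP in the gas phase, 40.7 kcal/mol, is larger than that of partner A, 15.5 kcal/mol. Between them the calculation finds an electronic interaction energy of -3.8 kcal/mol between the two distorted partners at the transition state at B3LYP-D3(BJ)/def2-SVP in the gas phase. The other end of the path comes with a -44.9 kcal/mol reaction energy in electronic energy between the minima at the two ends of the path at ωB97M-V/def2-TZVP//B3LYP-D3(BJ)/def2-SVP in the gas phase. The climb itself comes out as a 57.5 kcal/mol barrier in electronic energy above the complex of the two partners at ωB97M-V/def2-TZVP//B3LYP-D3(BJ)/def2-SVP in the gas phase. The blind forecast of 57.0 kcal/mol for the barrier in electronic energy above the complex of the two partners at ωB97M-V/def2-TZVP//B3LYP-D3(BJ)/def2-SVP in the gas phase was 0.5 kcal/mol too low, which counts as a hit.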